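`N[C:4](=O)[O:2]O.C[C:1](C)=[CH2:6]`

On seeing the two structures, the forecaster thought of an alkene inserting itself into a single bond through a small closed arrangement of the reacting atoms. The drawn species make the bookkeeping plain: partner A is `NC(=O)OO`, which bears O2 and C4, and partner B is `C=C(C)C`, which bears C1 and C6. In the product `C[C:1](C)([CH2:6][O:2]O)[C:4](N)=O` the carbamoyl carbon C4 sits on the carbon that carries the two methyl groups, and the methylene carbon C6 carries the peroxide oxygen. C1-C4 forms, C6-O2 forms, and C4-O2 breaks, all in the same step.

The forecaster reasoned that four atoms closing a ring would leave the orbitals of both components unable to overlap favourably. It reasoned that a step of this kind should therefore demand a very large climb. The forecaster judged that the substituents would bring no relief. In the forecaster's view the amide nitrogen should feed electron density into the carbonyl group and make C4 a poor electrophile toward C1. The forecaster argued that the hydroperoxyl fragment would be a poor nucleophile toward a terminal carbon. It expected both the forming C6-O2 contact and the breaking C4-O2 bond to be long at the saddle point. The forecaster concluded that the transition state should be central.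

The optimised saddle point is where the geometric questions are answered. Its reacting atoms form a ring of four atoms, and the structure carries a single imaginary frequency of 625i cm-1. For the carbon-carbon contact the calculation finds a C1-C4 distance of 2.03 Å at the transition state, against a C1-C4 distance of 1.54 Å at the product end of the path. The methylene carbon and the peroxide oxygen come next, with a C6-O2 distance of 1.91 Å at the transition state, set beside a C6-O2 distance of 1.40 Å at the product end of the path. On this contact, the blind forecast of 2.05 Å for C6-O2 at the transition state is 0.14 Å longer than the calculated value and counts as a hit. The bond that has to be given up starts from a C4-O2 distance of 1.36 Å at the reactant end of the path, and the saddle point shows a C4-O2 distance of 1.65 Å at the transition state. The forecast of 2.00 Å for C4-O2 is 0.35 Å longer than the calculated value.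

How far each bond has come is a matter of bond orders as well as distances. A word on definitions belongs here: the bond orders are of Wiberg's kind, in the IAO basis and the charges are IAO charges, at B3LYP-D3(BJ)/def2-SVP. In these terms C1-C4 stands at 43% of its change in bond order at the transition state, and C6-O2 stands at 41% of its change in bond order. For the breaking bond, C4-O2 stands at 43% of its change in bond order. The alkene bond itself has a C1-C6 bond order of 1.32. Over the set, the three forming and breaking bonds have made 42% of their change in bond order on average. As to where the saddle point lies along the path, the blind forecast that the transition state would be central holds: this is a central transition state. The sequence of the two changes at oxygen is also defined: along the path C6-O2 and C4-O2 change together, and the path runs in one stage.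

Some charge passes between the fragments, for partner B has given up 0.18 e of charge at the transition state.

The energies remain. Their convention is stated once: unless something else is named, an energy here is an electronic energy at ωB97M-V/def2-TZVP on geometries from B3LYP-D3(BJ)/def2-SVP in the gas phase, and a barrier is counted from the complex of the two partners. A decomposition of the saddle point into its two fragments assigns 45.2 kcal/mol of electronic energy to distort partner A into its transition-state shape at B3LYP-D3(BJ)/def2-SVP in the gas phase. The alkene requires 13.0 kcal/mol of electronic energy to distort partner B into its transition-state shape at B3LYP-D3(BJ)/def2-SVP in the gas phase. Against these costs stands an electronic interaction energy of -4.6 kcal/mol between the two distorted partners at the transition state at B3LYP-D3(BJ)/def2-SVP in the gas phase. The resulting climb from the free molecules is a 53.5 kcal/mol barrier in electronic energy above the separated molecules at B3LYP-D3(BJ)/def2-SVP in the gas phase. Across the whole step the calculation returns a reaction energy in electronic energy between the minima at the two ends of the path at ωB97M-V/def2-TZVP//B3LYP-D3(BJ)/def2-SVP in the gas phase that comes to -7.2 kcal/mol. The saddle point itself stands for a 64.8 kcal/mol barrier in electronic energy above the complex of the two partners at ωB97M-V/def2-TZVP//B3LYP-D3(BJ)/def2-SVP in the gas phase. Regarding that height, the blind forecast of 49.0 kcal/mol for the barrier in electronic energy above the complex of the two partners at ωB97M-V/def2-TZVP//B3LYP-D3(BJ)/def2-SVP in the gas phase lies 15.8 kcal/mol under the calculated value.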